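`CO[C:5](=[O:1])[CH-:3][N+:4]#[C:2]CC(C)C`

The bond to be made is C2-O1, between the carbonyl oxygen and the terminal carbon of the carbon-nitrogen triple bond, in the labelled step `CO[C:5](=[O:1])[CH-:3][N+:4]#[C:2]CC(C)C>>CO[c:5]1[o:1][c:2](CC(C)C)[n:4][cH:3]1`. As drawn, from left to right, this step is a ring closure of a C-acyl nitrile ylide to an oxazole. The molecule on the left, `CO[C:5](=[O:1])[CH-:3][N+:4]#[C:2]CC(C)C`, is an open chain and a methyl ester, with C5 as its carbonyl carbon. It bears a formal negative charge on C3 and a formal positive charge on N4. The molecule on the right, `CO[c:5]1[cH:3][n:4][c:2](CC(C)C)[o:1]1`, is an oxazole with no formal charges. Its ring is five-membered and holds one oxygen and one nitrogen. The ring atoms, in sequence, are O1, C2, N4, C3 and C5. Closing C2-O1 joins the two ends of the chain, and the drawing has no bond that breaks outright. The remaining changes are changes of bond order. With the ring written in alternating single and double bonds, C5-O1 drops to a single bond and C3-C5 rises to a double bond. C2-N4, a triple bond on the left, is a double bond on the right. O1 is then bonded to both C2 and C5. At the reacting atoms, C2 carries an isobutyl group, C5 a methoxy group and C3 one hydrogen. Both reaction energies are differences between the reactant and the product, each at its lowest located minimum, product side less reactant side; the geometries, the harmonic frequencies and the energies all come from one level, B3LYP-D3(BJ)/def2-SVP in the gas phase; in this class one molecule becomes another; 298.15 K, every species an ideal gas at 1 atm; the entropy term means minus the temperature times the entropy of the product side less that of the reactant side, so lost entropy shows as a plus. This step's reaction energy is -19.2 kcal/mol in electronic energy and -17.1 kcal/mol in free energy: a correction of +2.1 kcal/mol. By itself the entropy term is +1.0 kcal/mol: no molecule is gained or lost, so almost none of the free motion becomes vibration, or vibration free motion; zero-point energy and thermal enthalpy make up the other +1.1 kcal/mol of the correction. Over 17,607 computed steps of every class in which one molecule becomes another (up to 26 non-hydrogen atoms), the middle one of the corrections is +0.1 kcal/mol; four in five stay between -1.6 kcal/mol and +3.1 kcal/mol; a step of an unknown class can go by the rule by the count of molecules: its electronic reaction energy alone, with a margin of 3.0 kcal/mol. Narrowed to this class (54 counted steps) the median correction is +4.0 kcal/mol and four in five fall between +2.9 kcal/mol and +4.7 kcal/mol; this step lies under that range. The reaction energy in free energy of a further step of this class is estimated as its electronic reaction energy plus 4.0 kcal/mol, the margin being 1.1 kcal/mol (how far that range reaches from its median: at least four in five of the counted steps stay within that margin); the two margins come from how far the corrections scatter; the error of the level itself is in neither. This step by the count of molecules: -19.2 kcal/mol unchanged, against -17.1 kcal/mol from the calculation, a gap of 2.1 kcal/mol, inside the count's margin of 3.0 kcal/mol. The class's rule yields -19.2 kcal/mol plus 4.0 kcal/mol, that is -15.2 kcal/mol, and leaves 1.9 kcal/mol to the computed -17.1 kcal/mol: outside the class's margin of 1.1 kcal/mol; on this step the class's rule is the closer of the two. B3LYP-D3(BJ)/def2-SVP puts this step's electronic reaction energy too high: on the same geometries ωB97M-V/def2-TZVP gives -27.3 kcal/mol.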